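Student: If a paper quotes a barrier for this cycloaddition, how much does the number depend on the level it was obtained at?

Tutor: Let us look at the molecules before any number. The three-atom partner is `C=CC[N+:5](=[CH2:9])[O-:2]`. Its nitrogen N5 carries a formal positive charge and an allyl group, is doubly bonded to the methylene carbon C9, and is singly bonded to O2, which carries the formal negative charge. The other partner is `CC(=O)[C:1]#[CH:4]`. Its triple bond joins C1, which bears the acetyl group, to C4, which bears only a hydrogen.

The product is `C=CC[N:5]1[CH2:9][C:1](C(C)=O)=[CH:4][O:2]1`, a ring of five atoms as drawn. Reading from one side to the other, C9-C1 forms and O2-C4 forms. C9-N5 drops to a single bond, and the triple bond between C1 and C4 is drawn as a double bond in the product. The methylene carbon ends up on the carbon that holds the acetyl group, and the oxygen ends up on the terminal carbon. At the saddle point the reacting atoms form a ring of five atoms.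

Now the convention for the energies: the level is B3LYP-D3(BJ)/def2-SVP in the gas phase and the energies are given in electronic energy, unless something else is named; a barrier is counted from the separated molecules. The saddle point and the minima on both sides were optimised there, and every other level is a single point on those geometries.

What is open, then? What does a change of basis set do to the barrier, with the rest of the level's name kept? What does a change of functional do, with the basis set kept?

For the first question, set against B3LYP-D3(BJ)/def2-SVP, B3LYP-D3(BJ)/def2-TZVP//B3LYP-D3(BJ)/def2-SVP raises the barrier, counted from the separated molecules, by 5.0 kcal/mol, both in electronic energy in the gas phase.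

For the second question, set against B3LYP-D3(BJ)/def2-SVP, ωB97X-D/def2-SVP//B3LYP-D3(BJ)/def2-SVP raises the barrier, counted from the separated molecules, by 2.6 kcal/mol, both in electronic energy in the gas phase.

How high is the barrier itself in each case? Taking the levels in the same order, on the geometries optimised at B3LYP-D3(BJ)/def2-SVP, the saddle point's and those of the minima on both sides, the barrier in electronic energy above the separated molecules in the gas phase comes to 1.3 kcal/mol at B3LYP-D3(BJ)/def2-SVP, 6.3 kcal/mol at B3LYP-D3(BJ)/def2-TZVP and 3.9 kcal/mol at ωB97X-D/def2-SVP.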